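`[H]/N=[C:5](\[NH:1][C:3](=O)C(=O)O)[CH2:7]N`

Look at the bonds before anything else: C7-C3 forms, while C7-C5 and N1-C3 break. Which other reactions change these same bonds? Keep that question in mind; you need the structures in front of you before it can be taken up.

The reactant is `[H]/N=[C:5](\[NH:1][C:3](=O)C(=O)O)[CH2:7]N`. Read it slowly. C5 is the amidine carbon, and it holds three neighbours: an imine nitrogen, the nitrogen N1, and the methylene carbon C7, which carries an amino group. N1 is joined in turn to C3, a carbonyl carbon that bears a carboxylic acid group. What comes out? Two molecules: `N[CH2:7][C:3](=O)C(=O)O` and `N=[C:5]=[NH:1]`. In the first of them C7 sits directly on C3. In the second, C5 keeps its two nitrogens and nothing besides. So the methylene carbon moves from C5 to C3, and the fragment of N1 and C5 leaves. Which atoms have to meet for that? C7, C5, N1 and C3, and at the transition state the reacting atoms form a ring of four atoms.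

How high is the climb through such a ring? Fix the convention: barriers are counted from the minimum at the reactant end of the path; unless something else is named they are given in electronic energy, in the gas phase, at ωB97M-V/def2-TZVP//B3LYP-D3(BJ)/def2-SVP. For this reaction the calculation finds an 88.6 kcal/mol barrier in electronic energy above the minimum at the reactant end of the path at ωB97M-V/def2-TZVP//B3LYP-D3(BJ)/def2-SVP in the gas phase. And where does the path end? The products lie at a reaction energy of 20.2 kcal/mol in electronic energy between the minima at the two ends of the path at ωB97M-V/def2-TZVP//B3LYP-D3(BJ)/def2-SVP in the gas phase.

Now return to the opening question, and imagine that you had only the relatives to go by.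

What makes these reactions one class: C7-C3 forms, C7-C5 and N1-C3 break, and N1-C5 changes its bond order; one reactant molecule; the RGD1 data set, computed anew at B3LYP-D3(BJ)/def2-SVP. Nothing else is shared by rule. The numbers of the class are counted over 31 of the reactions of this class from the RGD1 data set that we have computed anew, each with a path of our own that joins its two ends.

What do those relatives give you as an anchor? They show a median barrier of the class of 84.1 kcal/mol in electronic energy above the minimum at the reactant end of the path. Toward the upper end of the spread you find a 90th-percentile barrier of the class of 101.0 kcal/mol. For the energy of reaction, the card holds a median reaction energy of the class of 18.3 kcal/mol in electronic energy.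

How close does the card come to our case? Here is the test: the class card's estimate of 84.1 kcal/mol for the barrier in electronic energy above the minimum at the reactant end of the path at ωB97M-V/def2-TZVP//B3LYP-D3(BJ)/def2-SVP in the gas phase, made without this reaction, came out 4.5 kcal/mol too low. How well does this kind of estimate do across the set? The count yields a mean absolute error of 12.4 kcal/mol for the card's own estimate of the barrier in electronic energy (the median of the other members), each member left out in turn.

The lengths come next. For the new bond the set spans a 10th-percentile C7-C3 length of 1.68 Å at the transition states of the class and a 90th-percentile C7-C3 length of 2.18 Å. For our molecule, the class card's estimate of 1.95 Å for C7-C3 at the transition state, made without this reaction, came out 0.19 Å too short. For the bond between the methylene carbon and the amidine carbon, the class card's estimate of 2.07 Å for C7-C5 at the transition state, made without this reaction, came out 0.40 Å too short. For the bond from nitrogen to the carbonyl carbon, the class card's estimate of 1.60 Å for N1-C3 at the transition state, made without this reaction, came out 0.12 Å too long. What does the saddle point itself look like? The optimised structure has C7-C3 at 2.14 Å and C7-C5 at 2.47 Å and N1-C3 at 1.48 Å at the transition state.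

One word on how progress is judged: the bond orders are of Wiberg's kind, in the IAO basis, at B3LYP-D3(BJ)/def2-SVP. Which of the two bonds at C7 has come further? By that yardstick, C7-C5 is further along than C7-C3 at the transition state. And of the two breaking bonds? Again, at the transition state, C7-C5 is further along than N1-C3. Where along the path does the top lie? In the calculation, the saddle point is central.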